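Which bonds have to be made and broken in `CC(=O)[N:9]=[S@@:1](C1OCCO1)[CH2:3][C:8](C)=[CH2:4]>>CC(=O)[N:9]([CH2:4][C:8](C)=[CH2:3])[S:1]C1OCCO1`?

Start with C4-N9, the new bond, and C3-S1, which breaks. The step drawn here, read from left to right, is a [2,3] rearrangement of an allyl sulfilimine to an N-allyl sulfenamide.

In the reactant, S1 carries three groups: N9 through a double bond, the methylene C3, and a dioxolane ring through the ring carbon that stands between its two oxygens. That ring has five atoms. N9 bears an acetyl group. C3 is joined to C8, which bears a methyl group, and C8 is joined by a double bond to the terminal methylene C4. In the product, C4 is bonded to N9, C4-C8 drops to a single bond and C8-C3 rises to a double bond. C3 is now the terminal methylene. N9 carries three groups there: C4, S1 and the acetyl group. The bond between sulfur and nitrogen is drawn double in the reactant and single in the product. S1 is drawn as a stereocentre in the reactant; in the product it has two groups, N9 and the dioxolane ring carbon, and no stereo mark.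

Barriers are heights above the reactant at its lowest located minimum; nothing was optimised in a solvent model: the gas-phase geometries are kept, and the energy in such a model is computed on them as they are; all barriers rest on electronic energies from B3LYP-D3(BJ)/def2-SVP. This step has a barrier of 15.9 kcal/mol in a conductor-like polarizable continuum model of acetonitrile and one of 15.5 kcal/mol in the SMD (solvation model based on density) continuum model of acetonitrile, a shift of -0.4 kcal/mol with the change of model. Taking the 70 counted steps of the class together, the barrier shifts by a median of -0.7 kcal/mol, in eight of ten steps by -0.8 kcal/mol to -0.4 kcal/mol; this step is one of the counted; it lies at the upper edge of that span. As for a further step of this class, the class's rule gives that step's barrier in the SMD model of acetonitrile as the one in the conductor-like model of acetonitrile less 0.7 kcal/mol, in most cases within 0.3 kcal/mol (so far does the span reach from its median); no error of a continuum model is in that margin, only the spread of the shift. Worked through for this step, 15.9 kcal/mol less 0.7 kcal/mol equals 15.2 kcal/mol; computed in the SMD model of acetonitrile, the barrier is 15.5 kcal/mol; the gap, 0.3 kcal/mol, lies inside the margin; had nothing been taken off, 0.4 kcal/mol would lie between the two.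

How often such an estimate holds was counted on some computed cases of the class; for further cases it may hold less often.

On the same geometries the more reliable ωB97M-V/def2-TZVP puts this step's gas-phase barrier 10.1 kcal/mol higher than B3LYP-D3(BJ)/def2-SVP does.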